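Take a look at this reaction with me: `CC(=O)OC[C:6]1=[CH:1][C@H:8]([SiH3:9])[CH:4]=[CH:3]1>>CC(=O)OC[C:6]1=[CH:3][C@@H:4]([SiH3:9])[CH:8]=[CH:1]1`. What sits on the reacting atoms? On the left-hand side, C8 carries the silyl group, through Si9, and one hydrogen. It is the one saturated carbon of the ring. The ring itself has five carbon atoms. The neighbours of C8 are C1 and C4, each with one hydrogen and each the end of a double bond: C1 is double-bonded to C6, and C4 to C3. C3 carries one hydrogen as well. C6 carries an acetoxymethyl group, whose ester group lies beyond a methylene carbon, outside the ring. C6 is bonded to C1 and C3, so it stands two bonds from C8 and two bonds from C4.

Now the right-hand side. Where is the silyl group? It is on C4, and C8 is now a ring carbon with one hydrogen in a double bond to C1. So the silyl group has passed from one ring carbon to its direct neighbour. Which bonds must change for that? Si9-C8 breaks and Si9-C4 forms. The double bonds change places as well: C8-C1 rises to a double bond and C3-C6 rises to a double bond, while C4-C3 drops to a single bond and C6-C1 drops to a single bond. C6 keeps its acetoxymethyl group, and each ring hydrogen stays on its carbon.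

What do you get? Walk around the ring and you meet the same constitution as in the reactant, with the opposite stereo mark at the carbon that bears silicon. The product is the mirror image of the reactant.

Each number in a solvent rests on single points at the gas-phase geometries, in electronic energy at B3LYP-D3(BJ)/def2-SVP, and is set against the gas phase; the barrier is counted from the minimum at the reactant end of the path; up to 0.5 kcal/mol counts as about the same. For this silyl shift the calculation finds a barrier of 13.7 kcal/mol in the gas phase. For acetonitrile, the conductor-like model lowers the barrier by 0.2 kcal/mol; SMD lowers it by 0.3 kcal/mol: both count as about the same as in the gas phase. For toluene, the conductor-like model lowers the barrier by 0.1 kcal/mol; SMD leaves it unchanged to the tenth of a kcal/mol: both count as about the same as in the gas phase. Between the two solvents in the conductor-like model the barrier differs by 0.1 kcal/mol, which counts as about the same. By charge is meant the IAO charge. The labelled atoms are the ring carbons C1, C3, C4, C6 and C8 and the silicon atom Si9, and at them Si9-C8 breaks, Si9-C4 forms, C8-C1 and C3-C6 rise to double bonds, and C4-C3 and C6-C1 drop to single bonds. At the transition state the labelled atoms bear about as much charge, signs aside, as at the reactant end of the path. Take 100 steps computed alike whose labelled atoms bear about as much charge, signs aside, at the transition state: acetonitrile in the conductor-like model lowers the barrier in 51 of them, leaves it about the same in 33 and raises it in 16; this step is among the 33 with about the same barrier; in SMD acetonitrile leaves this step's barrier about the same.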